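`CC(=O)/[CH:8]=[N+:7](/C)[O-:9].CC(C)C[C:5]#[CH:4]>>CC(=O)[C@H:8]1[N:7](C)[O:9][CH:4]=[C:5]1CC(C)C`

`CC(=O)/[CH:8]=[N+:7](/C)[O-:9].c1coc([C:5]#[CH:4])n1>>CC(=O)[C@H:8]1[N:7](C)[O:9][CH:4]=[C:5]1c1ncco1`

The two reactions shown share their class: either one, taken from left to right as drawn, is a 1,3-dipolar cycloaddition of a nitrone to an alkyne.

One group separates the two reactions: the isobutyl member has an isobutyl group where the oxazol-2-yl member has an oxazol-2-yl ring. On the left-hand side of each stand two molecules. One is the same nitrone, with an acetyl group on C8, a methyl group on N7, a double bond C8-N7, a positive formal charge on N7 and a negative one on O9. The other is a terminal alkyne with the triple bond C5-C4. On the right-hand side of each stands one molecule, a five-membered ring of C8, N7, O9, C4 and C5. It has two bonds that the left-hand side lacks: the new bond C8-C5 and the new bond O9-C4. C8-N7 drops to a single bond, C5-C4 drops to a double bond, and the formal charges on N7 and O9 are gone. No pair of bonded atoms comes apart. The changed group sits directly on C5, an atom whose bonds change: on the left-hand side on the alkyne carbon, on the right-hand side on the ring carbon that carries the new bond to C8. The isobutyl group is joined through its methylene carbon, the oxazol-2-yl group through the ring carbon between its oxygen and nitrogen.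

The reaction energies compared come from the single level B3LYP-D3(BJ)/def2-SVP, for the gas phase; both reaction energies are defined alike: the difference between the separate, relaxed molecules of the two sides, with the left-hand side subtracted; lower means more negative or less positive, and a lower member is named only where the two differ by more than 1.0 kcal/mol; structures are not part of the comparison: reactants and products are those of B3LYP-D3(BJ)/def2-SVP, and so are the harmonic frequencies; each free energy is that of ideal gases at 1 atm and 298.15 K; a product that is one molecule has less free motion than the two reactants had, and only the free energy counts that loss of entropy. The reaction energies in electronic energy are -47.3 kcal/mol (the isobutyl member) and -53.1 kcal/mol (the oxazol-2-yl member); the oxazol-2-yl member's reaction energy is the lower of the two, by 5.8 kcal/mol. For the reaction energy in free energy the calculation returns -30.9 kcal/mol for the isobutyl member and -36.5 kcal/mol for the oxazol-2-yl member; the oxazol-2-yl member's reaction energy is the lower of the two, by 5.6 kcal/mol. The difference, the oxazol-2-yl member's reaction energy less the isobutyl member's, is itself a reaction energy: that of a formal exchange, the oxazol-2-yl member's reaction run forwards and the isobutyl member's run backwards. On going from electronic energy to free energy the reaction energy of the isobutyl member shifts by +16.4 kcal/mol, the one of the oxazol-2-yl member by +16.6 kcal/mol; the difference between the two changes by 0.2 kcal/mol, from -5.8 kcal/mol to -5.6 kcal/mol. The count for this class covers 480 pairs built from 459 reactions: a reaction energy shifts by 16.8 kcal/mol in the median, a difference by 0.5 kcal/mol (sizes only); eight in ten differences change by 1.1 kcal/mol at most; for the 313 pairs that can be ranked in electronic energy, the ranking in free energy is the same in 283, reversed in none and too close to call in 30; this pair was itself counted for the class. If a pair is a new one of this class, estimate the difference in free energy by the one in electronic energy; eight times out of ten the two lie within 1.1 kcal/mol; in 283 of the 313 ranked pairs the lower member stays the same; one reaction energy alone shifts by 16.8 kcal/mol in the median, at least double the 0.5 kcal/mol of a difference; the accuracy of the harmonic treatment is not what these counts test. For this pair the rule is off by 0.2 kcal/mol, a miss within the 1.1 kcal/mol that covers eight pairs in ten; in electronic energy as in free energy, the lower reaction energy belongs to the oxazol-2-yl member.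

How often such an estimate holds was counted on some computed cases of the class; for further cases it may hold less often.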